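At the reactant end of the path stands `O[N:9]=[C:1]1C[CH2:4]C1`. A four-membered carbon ring carries an exocyclic double bond from C1 to N9, and N9 bears a hydroxyl group. C4 is the ring carbon across from C1, joined to it through the two methylene groups on either side, and H4 is one of the hydrogens on C4.

The product is `O[NH:9][C+:1]1C[CH-:4]C1`. Reading the two drawings against each other gives the list of changes. N9-H4 forms. C4-H4 breaks. N9-C1 drops to a single bond. As drawn, C1 ends with a formal positive charge and C4 with a formal negative charge, while the ring and the hydroxyl group stay as they were. The whole step is `O[N:9]=[C:1]1C[CH2:4]C1>>O[NH:9][C+:1]1C[CH-:4]C1`.

What is open? A hydrogen leaves one atom and arrives at another, and the drawings are silent on how these two events are placed along the way. Does H4 let go of C4 and bind to N9 in the same stretch, or one event after the other? Where on the path does the transition state lie? How high is the climb, and how does the energy stand near the product end?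

Two conventions are needed to follow the path. For the bonds, bond orders are Wiberg bond orders in the IAO basis and charges are IAO charges. For the energies, barriers are counted from the minimum at the reactant end of the path; unless something else is named they are given in electronic energy, in the gas phase, at B3LYP-D3(BJ)/def2-SVP.

The sequence comes up as the opening question, and the answer concerns only the two bonds to H4. In the calculation, along the path N9-H4 and C4-H4 change together. The midpoints of the two changes can be located as well: N9-H4 is half changed at 31% of the stretch of the path in which the bonds change, and C4-H4 is half changed at 32% of that stretch.

Now the place of the saddle point. On the same scale, the transition state comes at 40% of that stretch.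

What does the molecule look like just beyond that? The thing to watch is H4 between its two partners: how long each of its bonds is, and what bond order each still has or already has. 48% into the stretch of the path in which the bonds change, the electronic energy at B3LYP-D3(BJ)/def2-SVP in the gas phase stands at 97.3 kcal/mol above the minimum at the reactant end of the path; N9-H4 is 1.12 Å long (bond order 0.69), C4-H4 is 1.89 Å long (0.23).

The height of the climb is the next question. The optimised saddle point gives a barrier of 97.9 kcal/mol in electronic energy above the minimum at the reactant end of the path at B3LYP-D3(BJ)/def2-SVP in the gas phase. An energy evaluated on the same geometries yields a barrier of 98.2 kcal/mol in electronic energy above the minimum at the reactant end of the path at ωB97M-V/def2-TZVP//B3LYP-D3(BJ)/def2-SVP in the gas phase.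

There remains the product end of the path. Here the questions are what is left between C4 and H4, what the bond from N9 to H4 has become, and where the energy of the charge-separated structure stands once the bond changes are all but over. 96% into the stretch of the path in which the bonds change, the electronic energy at B3LYP-D3(BJ)/def2-SVP in the gas phase stands at 92.0 kcal/mol above the minimum at the reactant end of the path; N9-H4 is 1.05 Å long (bond order 0.84), C4-H4 is 2.45 Å long (0.07).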